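`COC(=O)[C:2]#[N+:7][O-:8].COC(=O)[C:9](C1CC1)=[O:5]`

The ring in which the bonds change has five atoms, C2, N7, O8, C9 and O5, and the step that closes it is drawn as `COC(=O)[C:2]#[N+:7][O-:8].COC(=O)[C:9](C1CC1)=[O:5]>>COC(=O)[C:2]1=[N:7][O:8][C@@:9](C(=O)OC)(C2CC2)[O:5]1`. The step drawn here, read from left to right, is a 1,3-dipolar cycloaddition of a nitrile oxide to a carbonyl group. Partner A is `COC(=O)[C:2]#[N+:7][O-:8]`, which bears C2, N7 and O8, and partner B is `COC(=O)[C:9](=[O:5])C1CC1`, which bears O5 and C9.

Reading the drawing, two bonds have to form, C2-O5 and O8-C9. C2 carries a methyl ester group; C9, the carbonyl carbon of partner B, carries a second methyl ester group and a cyclopropyl group. C2-N7 is drawn triple in partner A and double in the product, and O5-C9 drops to a single bond. Several matters stay open from the drawing alone. How far have the two new bonds come at the saddle point? What has happened by then to the other bonds of the ring? Which partner gives electrons to the other, and how high is the climb?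

The optimised saddle point, which has a single imaginary frequency of 412i cm-1, places C2-O5 at 1.89 Å and O8-C9 at 2.30 Å at the transition state. The product structure has C2-O5 measuring 1.36 Å at the product end of the path and O8-C9 measuring 1.46 Å. Bond orders are Wiberg bond orders in the IAO basis and charges are IAO charges, at B3LYP-D3(BJ)/def2-SVP. In these terms the saddle point shows C2-O5 with a bond order of 0.36 at the transition state and O8-C9 with a bond order of 0.21. The remaining bonds of the ring stand at C2-N7 with a bond order of 2.04, O5-C9 with a bond order of 1.52 and N7-O8 with a bond order of 1.39. Counted over the whole path, C2-O5 has made 35% of its change in bond order, and O8-C9 has made 23% of its change in bond order. On average the two forming bonds stand at 29% of their change in bond order, and the saddle point is early. Along the path the bonds change in one stage.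

Now the energies. Unless something else is named, an energy here is an enthalpy at ωB97M-V/def2-TZVP on geometries from B3LYP-D3(BJ)/def2-SVP in the gas phase and a barrier is counted from the complex of the two partners. The frontier orbitals bear on the question of which partner gives electrons: the gap from the HOMO of partner B to the LUMO of partner A at B3LYP-D3(BJ)/def2-SVP, 5.1 eV, is smaller than the gap from the HOMO of partner A to the LUMO of partner B at B3LYP-D3(BJ)/def2-SVP, 5.6 eV. At the saddle point the two partners carry a net charge of 0.01 e on partner A at the transition state and a net charge of -0.01 e on partner B at the transition state.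

How high is the climb to this structure? In the calculation, the barrier in enthalpy above the complex of the two partners in the gas phase, always with the saddle point and the minima on both sides as optimised at B3LYP-D3(BJ)/def2-SVP, comes to 17.3 kcal/mol at B3LYP-D3(BJ)/def2-SVP, 21.1 kcal/mol at M06-2X/def2-TZVP, 16.4 kcal/mol at PBE0-D3(BJ)/def2-TZVP, 19.6 kcal/mol at ωB97X-D/def2-SVP and 18.1 kcal/mol at ωB97M-V/def2-TZVP. For the end of the step the calculation gives a reaction energy of -28.2 kcal/mol at ωB97M-V/def2-TZVP//B3LYP-D3(BJ)/def2-SVP in the gas phase, in enthalpy, between the minima at the two ends of the path.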